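`CC(=O)[N-:4][N+:7](C)=[CH2:5].Clc1cccc([C:3]#[CH:2])c1>>CC(=O)[N:4]1[N:7](C)[CH2:5][C:3](c2cccc(Cl)c2)=[CH:2]1`

`CC(=O)[N-:4][N+:7](C)=[CH2:5].N#CC[C:3]#[CH:2]>>CC(=O)[N:4]1[N:7](C)[CH2:5][C:3](CC#N)=[CH:2]1`

The two reactions drawn here belong to one class: read from left to right, each is a 1,3-dipolar cycloaddition of an azomethine imine to an alkyne.

The 3-chlorophenyl member and the cyanomethyl member share the whole azomethine imine. Its reacting chain runs N4, N7, C5. N4 carries the formal negative charge and an acetyl group. N7 carries the formal positive charge and a methyl group. C5 is a methylene end, double-bonded to N7. Both members also share the alkyne's reacting pair: C3 and C2 are joined by a triple bond, and C2 is the terminal carbon with one hydrogen on it.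

The bond changes are the same in both members. Two bonds form, C5-C3 and N4-C2, and none breaks as drawn. C5-N7 drops to a single bond. C3-C2 drops to a double bond.

The one changed group sits directly on C3, a reacting atom and one end of the new bond C5-C3. In the 3-chlorophenyl member, C3 is attached to a benzene ring, with the chlorine meta to that attachment point. In the cyanomethyl member, C3 is attached to a methylene carbon that carries a cyano group.

Each product is a neutral five-membered ring with two adjacent nitrogens. Going round it: N4, N7, C5, C3, C2, then back to N4. The acetyl group stays on N4 and the methyl group on N7. C5 is now a ring methylene, C3 holds the varied group, and C2 keeps its hydrogen.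

Which barrier is the lower is said only for gaps over 1.0 kcal/mol; each structure is the one optimised at B3LYP-D3(BJ)/def2-SVP, whatever the level of its energy; either member's barrier starts from the separated molecules; the numbers compared are electronic energies in the gas phase.

At B3LYP/def2-SVP the barrier is 15.8 kcal/mol for the 3-chlorophenyl member and 14.3 kcal/mol for the cyanomethyl member: the cyanomethyl member has the lower barrier, by 1.5 kcal/mol.

At B3LYP-D3(BJ)/def2-SVP one finds a barrier of 7.6 kcal/mol for the 3-chlorophenyl member and of 6.1 kcal/mol for the cyanomethyl member: the two lie 1.5 kcal/mol apart, and the cyanomethyl member has the lower barrier.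

Between B3LYP/def2-SVP and B3LYP-D3(BJ)/def2-SVP the two barriers move by -8.2 kcal/mol (the 3-chlorophenyl member) and -8.2 kcal/mol (the cyanomethyl member): taken as the cyanomethyl member's barrier less the 3-chlorophenyl member's, the gap is -1.5 kcal/mol before the change and after, the same to the tenth.

Among 147 counted pairs that 168 reactions of the class form, a single barrier moves by a median of 8.2 kcal/mol, the gap of a pair by a median of 0.5 kcal/mol, signs left aside; eight of ten gaps stay within 0.9 kcal/mol; taken over the 104 pairs whose gap is called at B3LYP/def2-SVP: the same order at B3LYP-D3(BJ)/def2-SVP in 94, the other order in none, too close to call in 10; the class's count takes in this pair too.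

With a further pair of the class in view, the gap at B3LYP/def2-SVP stands for the gap at B3LYP-D3(BJ)/def2-SVP, give or take 0.9 kcal/mol in eight cases of ten; a single barrier is another matter: its median move, 8.2 kcal/mol, is at least twice the gap's, 0.5 kcal/mol; how true either level is lies outside these numbers.

Here the gap moves by 0.0 kcal/mol, which is within the allowance of 0.9 kcal/mol; the order of the two holds, with the cyanomethyl member the lower at B3LYP/def2-SVP as at B3LYP-D3(BJ)/def2-SVP.

How often such an estimate holds was counted on some computed cases of the class; for further cases it may hold less often.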